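`CC[C@@H]1[C@@H](C)[C@H:1]2[C:5](=O)[O:6][C@@H:9]1[CH:2]=[CH:3]2`

Let me read the drawing. C1 carries the carbonyl carbon C5. C9 carries the ring oxygen O6. O6 and C5 are bonded, so an ester group forms a two-atom bridge between C1 and C9. C1 and C9 each hold one hydrogen. C1 is also bonded to the carbon with the methyl group, and C9 to the carbon with the ethyl group. C3 is bonded to C1, C2 is bonded to C9, and C2 and C3 share a carbon-carbon double bond. The carbocycle has six members, and the two-atom bridge spans it. Now I write the step down: `CC[C@@H]1[C@@H](C)[C@H:1]2[C:5](=O)[O:6][C@@H:9]1[CH:2]=[CH:3]2>>O=[C:5]=[O:6].CC[C@@H]1[C@@H](C)[CH:1]=[CH:3][CH:2]=[CH:9]1`. I have one molecule on the left and two on the right.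

The step drawn here, read from left to right, is a retro-Diels-Alder loss of carbon dioxide from the bicyclic adduct of a 2-pyrone and an alkene.

Next I count the changes. Two bonds break: C1-C5 and C9-O6. C1-C5 is a carbon-carbon bond, and C9-O6 is a carbon-oxygen bond. C5 and O6 leave as carbon dioxide, and O6-C5 rises to a double bond. In the remaining ring, C1-C3 rises to a double bond, C2-C9 rises to a double bond, and C3-C2 drops to a single bond. The carbons with the methyl and ethyl groups keep their bonds as drawn. The product ring still has six members, now with two double bonds. That settles the drawing.

I need my yardsticks before I walk the path. The setting, unless another is named: electronic energy, B3LYP-D3(BJ)/def2-SVP, the gas phase; a barrier is measured from the minimum at the reactant end of the path. Bond orders are Wiberg bond orders in the IAO basis.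

I watch C1-C5 and C9-O6 on their way out. At 24% of the stretch of the path in which the bonds change the electronic energy at B3LYP-D3(BJ)/def2-SVP in the gas phase is 22.2 kcal/mol above the minimum at the reactant end of the path, with C1-C5 at 1.57 Å (bond order 0.87), C9-O6 at 1.90 Å (0.63).

The path runs in one stage. Where does the transition state lie? The transition state is reached at 52% of the stretch of the path in which the bonds change. Judged by how far the bond changes have come at the transition state, 54% on average (under 40% early, over 60% late), the transition state is central; the per cent of the stretch says where it lies on the way, which is another measure. How high is that saddle point? The calculation gives a barrier above the minimum at the reactant end of the path, in electronic energy at B3LYP-D3(BJ)/def2-SVP in the gas phase that comes to 31.8 kcal/mol. Beside it stands a barrier above the minimum at the reactant end of the path, in electronic energy at ωB97M-V/def2-TZVP//B3LYP-D3(BJ)/def2-SVP in the gas phase that comes to 38.6 kcal/mol.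

Now the sequence. Do C1-C5 and C9-O6 change together, or one after the other? Along the path C1-C5 lags behind C9-O6. I pin that down bond by bond: C9-O6 is half changed at 38% of the stretch of the path in which the bonds change, and C1-C5 is half changed at 60% of that stretch.

Then the far slope of the saddle point. I look at C1-C5 and C9-O6 once more. At 77% of the stretch of the path in which the bonds change the electronic energy at B3LYP-D3(BJ)/def2-SVP in the gas phase is 24.0 kcal/mol above the minimum at the reactant end of the path, with C1-C5 at 2.09 Å (bond order 0.25), C9-O6 at 2.38 Å (0.07). From the point at 77% of that stretch the energy has 29.4 kcal/mol yet to fall to the minimum at the product end of the path. Between the two ends the calculation finds a -5.4 kcal/mol reaction energy between the minima at the two ends of the path, in electronic energy at B3LYP-D3(BJ)/def2-SVP in the gas phase.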